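I start with what is drawn. The reactant is `C[NH:6][CH2:4][N:7](C)[CH:9]=O`. C4 is a methylene carbon held between two nitrogens. N6 carries a methyl group and a hydrogen. N7 carries a methyl group and the formyl carbon C9, which bears the oxygen. The products are `C[N:7]=[CH2:4]` and `C[NH:6][CH:9]=O`.

I go through the bonds one by one. The formyl carbon changes its nitrogen: N6-C9 forms. N7-C9 breaks. C4-N6 breaks as well, and that frees the methylene carbon from the amine nitrogen. C4-N7 rises to a double bond, which gives the imine. N6 keeps its hydrogen and its methyl group and ends as the nitrogen of the new formamide. I commit to that reading: a formyl group handed across from N7 to N6 while the chain splits into two molecules.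

Now the shape. The reacting atoms are C4, N6, C9 and N7. At the saddle point they form a ring of four atoms. The saddle point and the minima on both sides of it were optimised at B3LYP-D3(BJ)/def2-SVP, and each further level is a single point on those structures.

What do I want to know? How high is the barrier at the level of the geometries? What do the other two levels give for it? By how much does each differ from the starting value, and what is the share of the dispersion term?

A convention comes before any energy: unless something else is named, an energy here is an electronic energy at B3LYP-D3(BJ)/def2-SVP in the gas phase, and a barrier is counted from the minimum at the reactant end of the path.

The barriers, then, functional by functional: keeping the structures of the saddle point and of the minima on both sides as B3LYP-D3(BJ)/def2-SVP gave them, the barrier in electronic energy above the minimum at the reactant end of the path in the gas phase is 61.0 kcal/mol at B3LYP-D3(BJ)/def2-SVP, 62.0 kcal/mol at B3LYP/def2-SVP and 62.2 kcal/mol at M06-2X/def2-TZVP.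

Next the two ends of the path. For the geometries' own level I note a reaction energy in electronic energy between the minima at the two ends of the path at B3LYP-D3(BJ)/def2-SVP in the gas phase that comes to 12.8 kcal/mol. The same functional stripped of its dispersion term yields a reaction energy in electronic energy between the minima at the two ends of the path at B3LYP/def2-SVP//B3LYP-D3(BJ)/def2-SVP in the gas phase that comes to 11.4 kcal/mol. The third level has a reaction energy in electronic energy between the minima at the two ends of the path at M06-2X/def2-TZVP//B3LYP-D3(BJ)/def2-SVP in the gas phase that comes to 13.5 kcal/mol.

Now the shifts, in the same order. On the dispersion term, at B3LYP-D3(BJ)/def2-SVP, in electronic energy, the D3(BJ) dispersion term moves the barrier, counted from the minimum at the reactant end of the path, by 0.9 kcal/mol, which counts as about the same. For the remaining level, in electronic energy in the gas phase, the change from B3LYP-D3(BJ)/def2-SVP to M06-2X/def2-TZVP//B3LYP-D3(BJ)/def2-SVP raises the barrier, counted from the minimum at the reactant end of the path, by 1.2 kcal/mol.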